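`[CH:1]#[N+:6][NH-:7].CC(=O)N(C)[C:3](C)=[CH2:4]`

Look at the two structures the way the forecaster did. The forecaster thought at once of a dipole adding across an alkene so that a ring would close. Read the drawing with me: C1 bonds to C4, N7 bonds to C3, and the product is a five-membered ring that holds C1, N6, N7, C3 and C4. C3 bears a methyl group and the acylated, methylated nitrogen, while C4 is a plain methylene end.

Which new bond should be further along? The forecaster reasoned that the nitrogen substituent on C3 would push electron density toward C4. It reasoned that C1 should be the electrophilic end of the dipole, so the C1-C4 contact was expected to be the tighter one at the saddle point. The N7-C3 contact was expected to stay longer, because the forecaster judged N7 the less electrophilic end and thought that C3, with its two substituents, would be harder to reach. And where on the path should the saddle point lie? The forecaster argued that the dipole should be very reactive and that making two sigma bonds out of pi bonds should release much energy, so an early transition state was expected. For the barrier, the forecaster thought that the loss of conjugation at the enamide nitrogen would push upward and that the electronic match of the two ends would pull downward.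

Now to the calculation, and names come before anything else: partner A is `[CH:1]#[N+:6][NH-:7]`, which bears C1, N6 and N7, and partner B is `[CH2:4]=[C:3](C)N(C)C(C)=O`, which bears C3 and C4. At the saddle point the reacting atoms form a ring of five atoms. What does the carbon-carbon contact look like there? The optimised structure has C1-C4 measuring 2.17 Å at the transition state. The forecast of 2.20 Å for C1-C4 came out 0.03 Å too long, which counts as a hit. Turn to the other contact, where you find N7-C3 measuring 2.76 Å. On this distance, the forecast of 2.65 Å for N7-C3 came out 0.11 Å too short, which counts as a hit.

How far have the bonds come? A word on definitions: the charges are IAO charges and the bond orders are of Wiberg's kind, in the IAO basis, at B3LYP-D3(BJ)/def2-SVP. With that settled, C1-C4 stands at 31% of its change in bond order at the transition state, and N7-C3 stands at 12% of its change in bond order. You can also note that on average the two forming bonds stand at 22% of their change in bond order. As for the place of the saddle point on the path, the blind forecast that the transition state would be early holds: the transition state is early.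

What remains is the height of the climb, and you need the convention for it: unless something else is named, an energy here is an electronic energy at ωB97M-V/def2-TZVP on geometries from B3LYP-D3(BJ)/def2-SVP in the gas phase, and a barrier is counted from the complex of the two partners. The cost of reaching the saddle point comes out as a 13.3 kcal/mol barrier in electronic energy above the complex of the two partners at ωB97M-V/def2-TZVP//B3LYP-D3(BJ)/def2-SVP in the gas phase. The blind forecast of 12.0 kcal/mol for the barrier in electronic energy above the complex of the two partners at ωB97M-V/def2-TZVP//B3LYP-D3(BJ)/def2-SVP in the gas phase came out 1.3 kcal/mol too low, which counts as a hit.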